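Three bonds to hydrogen are at stake in `COc1cccc([C@H:3]2O[CH2:1][CH:6]=[CH:8]2)c1>>COc1cccc(-[c:3]2o[cH:1][cH:6][cH:8]2)c1.[H][H]`: H3-H1 forms, while H3-C3 and C1-H1 break. Both departing hydrogens sit on carbons of the five-membered ring, C3 and C1, and the ring oxygen joins those two carbons. C3 also carries the methoxy-substituted benzene ring. The remaining ring atoms, C8 and C6, share the double bond of the reactant. As drawn, C3-C8 rises to a double bond, C6-C1 rises to a double bond, and C8-C6 drops to a single bond, all in the same step. As drawn, from left to right, this step is a loss of dihydrogen from a five-membered ring (a 1,4-elimination across the ring).

One saddle point connects these structures, and its height is the subject here. How high does it stand? From which minimum is that height taken, and how far does the figure move when the energy method or the surrounding medium changes while the geometries stay as they are? The level is ωB97M-V/def2-TZVP//B3LYP-D3(BJ)/def2-SVP in the gas phase and the energies are given in electronic energy, unless something else is named; a barrier is counted from the reactant at its lowest located minimum. In the calculation, the step faces a 52.2 kcal/mol barrier in electronic energy above the reactant at its lowest located minimum at ωB97M-V/def2-TZVP//B3LYP-D3(BJ)/def2-SVP in the gas phase.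

A barrier is a difference, so its starting end has to be named each time a figure is quoted. Only one molecule enters this step, which leaves no pair of partners to separate. The minimum at the reactant end of the path is a starting point of its own. The same saddle point then carries a 51.7 kcal/mol barrier in electronic energy above the minimum at the reactant end of the path at ωB97M-V/def2-TZVP//B3LYP-D3(BJ)/def2-SVP in the gas phase.

Next comes the energy method, on unchanged structures. With the saddle point and the minima on both sides kept as optimised at B3LYP-D3(BJ)/def2-SVP, the barrier in electronic energy above the reactant at its lowest located minimum in the gas phase comes to 48.7 kcal/mol at B3LYP-D3(BJ)/def2-SVP, 53.9 kcal/mol at M06-2X/6-31G(d), 53.7 kcal/mol at ωB97X-D/6-311+G(d,p) and 52.2 kcal/mol at ωB97M-V/def2-TZVP. Two of those figures can also be read as shifts from the figure of the geometry's own method. In the one case, set against B3LYP-D3(BJ)/def2-SVP, M06-2X/6-31G(d)//B3LYP-D3(BJ)/def2-SVP raises the barrier, counted from the reactant at its lowest located minimum, by 5.2 kcal/mol, both in electronic energy in the gas phase. In the other, set against B3LYP-D3(BJ)/def2-SVP, ωB97X-D/6-311+G(d,p)//B3LYP-D3(BJ)/def2-SVP raises the barrier, counted from the reactant at its lowest located minimum, by 5.1 kcal/mol, both in electronic energy in the gas phase.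

The last question is what the surrounding medium does to the barrier. Beginning with the first of two solvents, going from the gas phase to a conductor-like polarizable continuum model of acetonitrile at B3LYP-D3(BJ)/def2-SVP, in electronic energy, moves the barrier, counted from the reactant at its lowest located minimum, by 0.3 kcal/mol, which counts as about the same, and going from the gas phase to the SMD (solvation model based on density) continuum model of acetonitrile at B3LYP-D3(BJ)/def2-SVP, in electronic energy, moves the barrier, counted from the reactant at its lowest located minimum, by 0.3 kcal/mol, which counts as about the same. With the other solvent, going from the gas phase to a conductor-like polarizable continuum model of toluene at B3LYP-D3(BJ)/def2-SVP, in electronic energy, moves the barrier, counted from the reactant at its lowest located minimum, by 0.2 kcal/mol, which counts as about the same, and going from the gas phase to the SMD (solvation model based on density) continuum model of toluene at B3LYP-D3(BJ)/def2-SVP, in electronic energy, moves the barrier, counted from the reactant at its lowest located minimum, by 0.3 kcal/mol, which counts as about the same.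

The step ends at the two products, `COc1cccc(-c2ccco2)c1` and `[H][H]`, and its energy balance comes out as a 6.0 kcal/mol reaction energy in electronic energy between the minima at the two ends of the path at B3LYP-D3(BJ)/def2-SVP in the gas phase. Beside it stands a 9.5 kcal/mol reaction energy in electronic energy between the minima at the two ends of the path at ωB97M-V/def2-TZVP//B3LYP-D3(BJ)/def2-SVP in the gas phase.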